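`C1COC([C:9]2(C3OCCO3)[N:2]=[N:4][CH2:7][S:3]2)O1`

Two dioxolane rings sit on C9 of `C1COC([C:9]2(C3OCCO3)[N:2]=[N:4][CH2:7][S:3]2)O1`, each joined to it through the carbon that lies between its two oxygen atoms, and C9 carries no hydrogen. C9 belongs to a five-membered ring, where its neighbours are S3 and N2. C7, the other neighbour of S3, is a methylene carbon that also binds N4. N2 and N4 are joined by a double bond, and neither nitrogen carries a substituent. The reaction as drawn is `C1COC([C:9]2(C3OCCO3)[N:2]=[N:4][CH2:7][S:3]2)O1>>C1COC([C-:9](C2OCCO2)[S+:3]=[CH2:7])O1.[N:2]#[N:4]`. As drawn, from left to right, this step is a loss of dinitrogen from a 2,5-dihydro-1,3,4-thiadiazole to a reactive thiocarbonyl ylide, which goes on to a thiirane in the Barton-Kellogg olefination. Two bonds break, C7-N4 and N2-C9. Each of them joins a nitrogen to a carbon of the ring, and the two carbons concerned, C7 and C9, are both bonded to S3. The two nitrogen atoms leave as dinitrogen, `[N:2]#[N:4]`, in which N2-N4 is drawn as a triple bond. The thiocarbonyl ylide `C1COC([C-:9](C2OCCO2)[S+:3]=[CH2:7])O1` is what remains of the ring. In it, C7-S3 rises to a double bond, S3 bears a formal positive charge, and C9, with its two dioxolane rings, bears a formal negative charge. The reactant is drawn with no formal charges, whereas the ylide has opposite charges on the adjacent atoms S3 and C9. Barriers from the reactant at its lowest located minimum, in electronic energy, in the gas phase, on geometries optimised at B3LYP-D3(BJ)/def2-SVP. 31.5 kcal/mol at B3LYP-D3(BJ)/def2-SVP, 27.8 kcal/mol at B3LYP-D3(BJ)/def2-TZVP: this step's barrier moves by -3.7 kcal/mol between the two. In its class the 36 steps computed alike have a median move of -4.2 kcal/mol; the middle eight tenths reach from -5.2 kcal/mol to -3.7 kcal/mol: this step lies at the upper edge of that span. For a next step computed alike expect the barrier at B3LYP-D3(BJ)/def2-TZVP within 1.0 kcal/mol of its barrier at B3LYP-D3(BJ)/def2-SVP plus the class's median: eight of ten or more of the steps counted came within the allowance. Two distances for this step: 3.7 kcal/mol between its barriers at B3LYP-D3(BJ)/def2-SVP and at B3LYP-D3(BJ)/def2-TZVP as they stand, 0.5 kcal/mol once the median is added (27.3 kcal/mol): the latter is within the allowance. This step belongs to the 36 steps counted.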